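`O=[C:9]=[CH:1]F.CC(C)=[C:3]=[O:4]`

A fluorine and a hydrogen sit on C1, and two methyl groups sit on the carbon next to C3, in the reaction as drawn: `O=[C:9]=[CH:1]F.CC(C)=[C:3]=[O:4]>>CC(C)=[C:3]1[C@H:1](F)[C:9](=O)[O:4]1`. As drawn, from left to right, this step is a [2+2] cycloaddition of two ketenes to a 4-alkylidene beta-lactone (the diketene type).

One molecule, `O=[C:9]=[CH:1]F`, is fluoroketene. Its chain runs from an oxygen through C9 to C1. C9 carries a double bond to that oxygen and a double bond to C1, and it has no other substituent. C1 is the end carbon of the chain and holds the fluorine and the hydrogen. The other molecule, `CC(C)=[C:3]=[O:4]`, is dimethylketene. Its chain runs from O4 through C3 to the carbon with the two methyl groups. C3 carries a double bond to each of its two neighbours and has no hydrogen. O4 is bonded to C3 alone.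

Each molecule brings two neighbouring atoms to the reaction: C1 and C9 from fluoroketene, C3 and O4 from dimethylketene. Two bonds form. C1-C3 is a new bond, between the end carbon of fluoroketene and the middle carbon of dimethylketene. C9-O4 is a new bond, between the middle carbon of fluoroketene and the oxygen of dimethylketene. No bond breaks. C1-C9 drops to a single bond, and C3-O4 drops to a single bond. The two methyl groups, the fluorine and the hydrogen are untouched by these changes.

The product, `CC(C)=[C:3]1[O:4][C:9](=O)[C@H:1]1F`, is new in one thing: a four-membered ring with one oxygen in it. On that ring, C1 bears the fluorine and the hydrogen and is drawn with a defined configuration, C9 bears a double bond to its oxygen, O4 links C9 and C3, and C3 bears a double bond outside the ring to the carbon with the two methyl groups.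

In this class two molecules meet at the saddle point; level, geometries and harmonic frequencies: B3LYP-D3(BJ)/def2-SVP; ideal gases, 298.15 K, 1 atm each; barriers count from the separated molecules. From electronic to Gibbs free energy a barrier adds three changes: zero-point energy, thermal enthalpy, and entropy times minus the temperature. This reaction's barrier: 11.9 kcal/mol in electronic energy, 25.0 kcal/mol in free energy; the correction is +13.1 kcal/mol. By itself the entropy term is +12.6 kcal/mol: two molecules that moved freely are one unit at the saddle point, and that motion is now vibration. In the 272 reactions counted for this class the median correction is +14.0 kcal/mol, four in five from +13.1 kcal/mol to +14.9 kcal/mol; here it lies at the lower end of that range. For a further reaction of the class: its electronic barrier plus 14.0 kcal/mol, margin 0.9 kcal/mol: enough in at least four of five counted reactions. This reaction's own sum, 25.9 kcal/mol, misses the computed 25.0 kcal/mol by 0.9 kcal/mol: inside the margin.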